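At the reactant end of the path nothing has started to change yet, and the step is drawn as `c1cncc([C:1]2=[CH:5][CH2:4]C[CH2:6]2)c1>>c1cncc([C:1]2=[CH:6]C[CH:4]=[CH:5]2)c1.[H][H]`. The step drawn here, read from left to right, is a loss of dihydrogen from a five-membered ring (a 1,4-elimination across the ring).

Take the left-hand side as it stands. The molecule is a cyclopentene that carries a pyridine ring. Walk round the five-membered carbon ring from the substituted carbon: C1 is doubly bonded to C5, C5 is joined to C4, C4 is joined to an unlabelled methylene carbon, that carbon is joined to C6, and C6 is joined back to C1. C1 bears the pyridine ring and no hydrogen. The pyridine is attached through a ring carbon that has one further carbon between it and the ring nitrogen. C5 bears one hydrogen. C4 and C6 are both methylene carbons: C4 bears H4 and one other hydrogen, and C6 bears H6 and one other hydrogen. Neither of them carries any group besides hydrogen. C6 stands next to C1, the alkene carbon with the pyridine ring on it, and C4 stands next to C5, the alkene carbon with a hydrogen on it. The unlabelled methylene lies between C4 and C6 and is bonded to both.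

Now the changes, read from left to right. Two bonds break and one forms. The C4-H4 bond breaks, the H6-C6 bond breaks, and the new bond H6-H4 forms, which gives dihydrogen, `[H][H]`. Inside the ring, C6-C1 rises to a double bond, C5-C4 rises to a double bond, and C1-C5 drops to a single bond. The one double bond of the ring has become two, and the ring product is the cyclopentadiene `[CH:4]1=[CH:5][C:1](c2cccnc2)=[CH:6]C1`. C4 and C6 each keep one hydrogen. The unlabelled methylene stays a methylene, and it is now the one ring carbon with two hydrogens. C1 and C5 are the two inner carbons of the diene, and the pyridine ring stays on C1. None of the bonds of the pyridine ring is among those that change.

At B3LYP-D3(BJ)/def2-SVP in the gas phase: electronic energies, counted from the minimum at the reactant end of the path; a bond's progress is the share made of its change in Wiberg bond order between the path's two ends. This step's barrier is 61.2 kcal/mol and its reaction energy +32.1 kcal/mol. The saddle point has H6-H4 at 0.99 Å (bond order 0.49), H6-C6 at 1.57 Å (bond order 0.40) and C4-H4 at 1.59 Å (bond order 0.39). At the saddle point the three forming and breaking bonds have come 55% of their way on the mean; its class, 128 steps computed alike, has a median of 47%, with eight of ten from 45% to 55%: this step lies at the upper edge of that span, within a point of its end. Halved at the median of their reaction energies, +10.1 kcal/mol, these steps show a median of 45% at the saddle points of the less uphill half and of 48% in the other half: in this class the bonds have come less far at the saddle points of the less uphill steps; this step is of the more uphill half. Its class beside two others computed alike, in the order of their median reaction energies; each gives that median and the median of how far the bonds have come at the saddle points: 120 steps of the kind an epoxidation of an alkene by a peracid (the Prilezhaev reaction): -52.6 kcal/mol, 28%; 97 steps of the kind a transfer of two hydrogens from an amine borane to a carbonyl group: -15.3 kcal/mol, 38%; this step's own class, 128 steps: +10.1 kcal/mol, 47%. A next step of this step's class has 8 points to allow for around the class's median: eight of ten or more of its steps keep within that; less far the less uphill that next step is.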